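The forecaster's first thought on seeing `COC(=O)[C:1]1=[C:7](COC(C)=O)[N:8](C)[C:9](=[O:6])[C:10]1=[O:3]>>COC(=O)[C:1](/[C:7](COC(C)=O)=[N:8]/C)=[C:10]=[O:3].[C-:9]#[O+:6]` was that C9 should part from the five-membered ring in one uneven motion. As drawn, from left to right, this step is a loss of carbon monoxide from a pyrrole-2,3-dione to an imidoylketene.

What can be read off the drawing without any calculation? The ring runs N8, C9, C10, C1, C7 and back to N8. C9 carries O6 and C10 carries O3, so two carbonyl groups stand side by side. N8 bears a methyl group, C1 bears the ester group and C7 bears the acetoxymethyl group. Two bonds break: N8-C9 and C9-C10. In the open product, N8-C7 rises to a double bond, C1-C7 drops to a single bond and C10-C1 rises to a double bond, while in the carbon monoxide C9-O6 rises to a triple bond. That leaves three things to be known: how high the climb is, how long the two breaking bonds are at the saddle point, and where along the path that saddle point lies.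

The forecaster reasoned that C9-C10 should stretch furthest, since a bond between two carbonyl carbons would be weak and polarized. It expected that bond to be largely broken at the saddle point. The forecaster argued that N8-C9 would be stiffened by its amide character, with the nitrogen lone pair delocalized into it. That bond should therefore lag and stretch only slightly at the saddle point. The forecaster judged the loss of a strong ring bond and of a carbonyl conjugation pattern to be costly, even with carbon monoxide as a very stable fragment. It expected that cost to appear in the barrier. The forecaster expected a central saddle point, since one bond should be gone in large part and the other should only have started to leave.

Any energy needs its convention. The level is ωB97M-V/def2-TZVP//B3LYP-D3(BJ)/def2-SVP in the gas phase and the energies are given in electronic energy, unless something else is named; a barrier is counted from the reactant at its lowest located minimum. How high, then, is the climb? The calculation gives a barrier in electronic energy above the reactant at its lowest located minimum at ωB97M-V/def2-TZVP//B3LYP-D3(BJ)/def2-SVP in the gas phase that comes to 41.4 kcal/mol. The blind forecast of 33.0 kcal/mol for the barrier in electronic energy above the reactant at its lowest located minimum at ωB97M-V/def2-TZVP//B3LYP-D3(BJ)/def2-SVP in the gas phase lies 8.4 kcal/mol under the calculated value. What stands at the other end of the path? That end carries a reaction energy in electronic energy between the separate, relaxed molecules of the two sides at ωB97M-V/def2-TZVP//B3LYP-D3(BJ)/def2-SVP in the gas phase that comes to 28.8 kcal/mol. Is there any resting point on the way? The path has a single stage.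

Next come the lengths, taken one bond at a time. The optimised structures have C9-C10 at 1.56 Å at the reactant end of the path and C9-C10 at 2.29 Å at the transition state. The forecast of 2.15 Å for C9-C10 is 0.14 Å shorter than the calculated value and counts as a hit. The other breaking bond needs the same two values, and here the structures have N8-C9 at 1.40 Å at the reactant end of the path and N8-C9 at 2.12 Å at the transition state. For this bond, the forecast of 1.55 Å for N8-C9 is 0.57 Å shorter than the calculated value.

A length alone leaves open how much bonding remains, and a further convention is needed to ask that. The bond orders are of Wiberg's kind, in the IAO basis and the charges are IAO charges, at B3LYP-D3(BJ)/def2-SVP. At the saddle point the two breaking bonds show a bond order of 0.29 for N8-C9 at the transition state and a bond order of 0.23 for C9-C10. The chain of N8, C7, C1 and C10 shows a bond order of 1.75 for N8-C7, a bond order of 1.08 for C1-C7 and a bond order of 1.43 for C10-C1. The two carbonyl ends show a bond order of 2.35 for C9-O6 and a bond order of 2.04 for C10-O3.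

Where does charge sit on the atoms of the breaking bonds? The departing carbon has C9 with a charge of 0.38 e at the reactant end of the path and C9 with a charge of 0.18 e at the transition state. Its ring neighbour has C10 with a charge of 0.31 e at the reactant end of the path and C10 with a charge of 0.46 e at the transition state. The ring nitrogen has N8 with a charge of -0.13 e at the reactant end of the path and N8 with a charge of -0.21 e at the transition state.

How far along are the two breaking bonds? N8-C9 has made 74% of its change in bond order, and C9-C10 has made 74% of its change in bond order. The guess that N8-C9 would lag does not hold: the two bonds break more evenly than forecast. On average the two breaking bonds stand at 74% of their change in bond order. As to where the saddle point lies, the blind forecast that the transition state would be central does not hold: the saddle point is late.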